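The two reactants are `COC(=O)[CH:5]=[N+:8]=[N-:4]` and `C[C:3](C)=[CH2:9]`. In the first, C5 carries a hydrogen and the methyl ester group and is joined to N8, which bears the formal positive charge; N8 is joined in turn to the terminal N4, which bears the formal negative charge. In the second, C3 carries two methyl groups, while C9 is an unsubstituted methylene end. The product `COC(=O)[C@H:5]1[N:8]=[N:4][C:3](C)(C)[CH2:9]1` is a five-membered ring in which the ester-bearing carbon is bonded to the methylene carbon and the terminal nitrogen to the carbon with the two methyl groups.

Read off the drawings, C5-C9 forms and N4-C3 forms. C5-N8 drops to a single bond, and C9-C3 drops to a single bond as well. The formal charges on the two nitrogen atoms are gone in the product. The reacting atoms form a ring of five atoms at the transition state, and there the calculation assigns the ester carbonyl group the s-trans shape relative to the C5-N8 bond.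

Several matters are left open by the drawings. How high is the barrier? Where on the path does the transition state lie? How far has each of the two new bonds come there? Does the path pass through one stage or through several?

Two conventions are needed to follow the path. On the energies, barriers are counted from the complex of the two partners; unless something else is named they are given in electronic energy, in the gas phase, at B3LYP-D3(BJ)/def2-SVP. On the bonds, by bond order is meant the Wiberg bond order in the IAO basis.

The place to begin is the reactant end, where the quantities to inspect are the two separations between the partners. In the computed path, 3% into the stretch of the path in which the bonds change, the electronic energy at B3LYP-D3(BJ)/def2-SVP in the gas phase stands at 11.7 kcal/mol above the complex of the two partners; C5-C9 is 2.61 Å long (bond order 0.06), N4-C3 is 2.54 Å long (0.06).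

The next thing to look for is the top of the profile. According to the calculation, the transition state lies at 38% of the stretch of the path in which the bonds change. At that place, 38% into the stretch of the path in which the bonds change, the electronic energy at B3LYP-D3(BJ)/def2-SVP in the gas phase stands at 21.6 kcal/mol above the complex of the two partners; C5-C9 is 2.23 Å long (bond order 0.36), N4-C3 is 2.21 Å long (0.31). As to its character, judged by how far the bond changes have come, the transition state is early. On the relative progress of the two new bonds, C5-C9 and N4-C3 are about equally far along at the transition state.

The top of the profile corresponds to a barrier of 21.6 kcal/mol in electronic energy above the complex of the two partners at B3LYP-D3(BJ)/def2-SVP in the gas phase. A single-point evaluation on the same geometries yields a barrier of 24.5 kcal/mol in electronic energy above the complex of the two partners at ωB97M-V/def2-TZVP//B3LYP-D3(BJ)/def2-SVP in the gas phase.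

Beyond the top, the question is where each new bond passes the midpoint of its change. For the carbon-carbon bond, C5-C9 is half changed at 47% of the stretch of the path in which the bonds change; for the nitrogen-carbon bond, N4-C3 is half changed at 51% of that stretch. On the form of the profile as a whole, the path has a single stage.

What remains is the product side, where the same two distances and their bond orders are again the quantities to inspect. There, 75% into the stretch of the path in which the bonds change, the electronic energy at B3LYP-D3(BJ)/def2-SVP in the gas phase stands at 2.4 kcal/mol above the complex of the two partners; C5-C9 is 1.80 Å long (bond order 0.84), N4-C3 is 1.88 Å long (0.71).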